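How far along its path does the saddle point of the step `Clc1cccc(/[CH:8]=[CH:3]/[CH:5]=[CH:2]\[CH:7]=[CH2:4])c1>>Clc1cccc([C@H:8]2[CH2:4][CH:7]=[CH:2][CH:5]=[CH:3]2)c1` lie, and where does that place this step among others of its class?

One bond has to be made: C4-C8 forms, joining the two ends of the chain. No bond has to be broken outright. Five further bonds change order along the chain. C4-C7 drops to a single bond, C2-C5 drops to a single bond, and C3-C8 drops to a single bond. C7-C2 rises to a double bond, and C5-C3 rises to a double bond. The reactant `C=C/C=C\C=C\c1cccc(Cl)c1` is an open-chain triene with an aryl group on one end. The product `Clc1cccc([C@@H]2C=CC=CC2)c1` is a cyclohexadiene that carries this aryl group on a saturated ring carbon. The product ring has six carbons.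

As drawn, from left to right, this step is a 6 pi electrocyclic ring closure.

Read along the chain, the reacting carbons run C8, C3, C5, C2, C7, C4, and the reactant has its double bonds drawn at C3-C8, C2-C5 and C4-C7. The two ends of this chain differ. C4 is a bare methylene end, with two hydrogens and no other group. C8 carries one hydrogen and the aryl ring, a benzene ring with a chlorine atom meta to the point of attachment. The chlorine therefore stands on no reacting atom. The inner carbons C3, C5, C2 and C7 each carry one hydrogen and no substituent, so the aryl ring is the one group on the reacting chain. The double bond at C2-C5 is drawn cis, with C3 and C7 on the same side. The double bond at C3-C8 is drawn trans, with the aryl ring and C5 on opposite sides. In the product, C8 is a stereocentre bearing hydrogen, the aryl ring, C3 and C4. C4 is now a ring methylene group, and C7, C2, C5 and C3 each keep their one hydrogen. The aryl ring stays outside the new ring, attached at C8.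

Counted from the minimum at the reactant end of the path, the energies are electronic, at B3LYP-D3(BJ)/def2-SVP in the gas phase; how far a bond has come is measured by the share made of its change in Wiberg bond order from end to end of the path. The step has a barrier of 18.8 kcal/mol and a reaction energy of -19.4 kcal/mol. The saddle point in numbers: C4-C8 2.28 Å (bond order 0.40). There the forming bond has come 39% of its way; in its class, 174 steps computed alike, the median is 40% and eight of ten lie between 37% and 41%: this step lies inside that span. Halved at the median of their reaction energies, -22.7 kcal/mol, these steps show a median of 41% at the saddle points of the more downhill half and of 39% in the other half: 2 points apart, the more downhill half the further along, but step by step the tie is weak (a correlation of -0.45 between reaction energy and progress; short of -0.50): in this class the two halves do not part clearly; this step is of the less downhill half. Beside two other classes computed alike, from the most downhill on, each with its median reaction energy and the median of how far the bonds have come at its saddle points: 145 steps of the kind a 1,3-dipolar cycloaddition of an azide to an alkyne: -66.6 kcal/mol, 22%; this step's own class, 174 steps: -22.7 kcal/mol, 40%; 44 steps of the kind a loss of carbon dioxide from a 1,3,4-oxathiazol-2-one to a nitrile sulfide: +8.6 kcal/mol, 62%. A next step of this step's class has 3 points to allow for around the class's median: eight of ten or more of its steps keep within that.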